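Notes to self on a hydroxyl shift across three carbons, drawn twice. Structures first. In `C[C:5](=[CH2:7])[CH:8](O)[OH:9]` the carbon C8 carries two hydroxyl groups, one of them O9, and a hydrogen. C8 is bonded to C5, and C5 is double-bonded to the methylene carbon C7. In the product `C/[C:5]([CH2:7][OH:9])=[CH:8]\O` O9 sits on C7. Between the two drawings C7-O9 forms and C8-O9 breaks. C7-C5 drops to a single bond, and C5-C8 rises to a double bond. The reacting atoms C5, C7, C8 and O9 make a ring of four atoms at the transition state.

The second reaction is `O[CH:8]([OH:9])[CH:5]=[CH2:7]>>O/[CH:8]=[CH:5]/[CH2:7][OH:9]`, with the same labels and the same four changing bonds. The one change: C5 bears a methyl group in the methyl member and a hydrogen in the hydrogen member. C5 neither takes up O9 nor gives it away. It is the middle carbon, directly bonded to both C7 and C8, and both of its bonds to them change order.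

What would one expect from the drawings alone? The forecaster pictured O9 bridging C7 and C8 at the saddle point and pulling electron density toward itself. It reasoned that the three carbons would then take on positive charge, mostly at C7 and C8. The forecaster thought that a methyl group on C5 would sit where such help is weakest, but that it would donate a bit into the carbon framework all the same. It reasoned that the methyl group would also stabilise the reactant, so that part of the effect should cancel. The forecaster expected the methyl member to have the lower barrier, by a small gap.

Conventions before any energy: energies are given in electronic energy at B3LYP-D3/TZVP in the gas phase, unless something else is named, and a barrier is counted from the reactant as the data set optimised it on its own. The energies are the RGD1 data set's own, at B3LYP-D3/TZVP; the set assigned each saddle point to its reaction with a trained classifier and reports no path followed from any of them at a DFT level; bond orders and charges are ours, at B3LYP-D3(BJ)/def2-SVP on the data set's geometries.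

Which member, then: the blind forecast that the methyl member would have the lower barrier does not hold: the barrier in electronic energy at B3LYP-D3/TZVP in the gas phase (above the reactant as the data set optimised it on its own) for the methyl member, 59.3 kcal/mol, is higher than that for the hydrogen member, 56.3 kcal/mol. As a single difference for the notebook, the barrier in electronic energy at B3LYP-D3/TZVP in the gas phase (above the reactant as the data set optimised it on its own) of the methyl member lies 3.0 kcal/mol above that of the hydrogen member. The blind forecast of 1.5 kcal/mol for the gap by which the methyl member would lie below the other, both barriers taken in electronic energy at B3LYP-D3/TZVP in the gas phase (above the reactant as the data set optimised it on its own), came out 4.5 kcal/mol too large.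

Now the two saddle points, bond by bond. For what the words mean, the charges are IAO charges and the bond orders are of Wiberg's kind, in the IAO basis, at B3LYP-D3(BJ)/def2-SVP on the data set's geometries. The methyl group stands next to both carbons that exchange O9. The bonds to ask about are C8-O9 and C7-O9. With methyl on C5, at the transition state of the methyl member, C8-O9 is further along than C7-O9. With hydrogen on C5, at the transition state of the hydrogen member, C7-O9 is less advanced than C8-O9. On position, the transition state is central in both members. Setting shares and charges side by side, the two members are about the same in the share of its change in bond order that C7-O9 has made, the share of its change in bond order that C8-O9 has made, the charge on C7, the charge on C8 and the charge on O9, all at the transition state.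

That leaves the product side of each step: the reaction energy in electronic energy at B3LYP-D3/TZVP in the gas phase (between the molecules of the two sides, each as the data set optimised it on its own) for the methyl member, 4.7 kcal/mol, is higher than that for the hydrogen member, 2.6 kcal/mol.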